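The allyl vinyl ether `Fc1cc(F)cc([C:8]([O:7][CH2:2][CH:6]=[CH2:5])=[CH2:9])c1` can rearrange to the ketone `Fc1cc(F)cc([C:8](=[O:7])[CH2:9][CH2:5][CH:6]=[CH2:2])c1` along two rival paths. The whole change is `Fc1cc(F)cc([C:8]([O:7][CH2:2][CH:6]=[CH2:5])=[CH2:9])c1>>Fc1cc(F)cc([C:8](=[O:7])[CH2:9][CH2:5][CH:6]=[CH2:2])c1`, and it is drawn in the same way for both. One new bond, C9-C5, forms between the methylene end of the enol ether and the methylene end of the allyl group. One bond, O7-C2, breaks between the ether oxygen and the allylic carbon. Around them the multiple bonds shift by one place. C8-O7 rises to a double bond and becomes the carbonyl group of the ketone, and C2-C6 rises to a double bond and becomes the new terminal alkene. C9-C8 drops to a single bond, and C6-C5 drops to a single bond. The difluorophenyl ring stands on C8 on both sides of the arrow and takes no part in the list of changing bonds.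

The six atoms C9, C8, O7, C2, C6 and C5 are joined in a chain in the starting ether, so the approach of C9 to C5 closes a ring of six reacting atoms at the transition state. The fork lies in the shape of that ring alone: one path goes by the name boat, the other by the name chair. Bonds, atoms and product are common to the two. Three questions are open. How long are the two critical distances in each ring? How far have the bonds come in each? How high does each saddle point lie above the common starting ether?

The boat comes up for inspection at the start. Its optimised saddle point has 2.39 Å for C9-C5 and 1.94 Å for O7-C2 at the boat transition state. To speak of progress a measure is needed: the bond orders are of Wiberg's kind, in the IAO basis, at B3LYP-D3(BJ)/def2-SVP. By that measure, on average the two forming and breaking bonds stand at 43% of their change in bond order at the boat transition state. As for the sequence of the two events, O7-C2 is further along than C9-C5 at the boat transition state. The degree to which all six bonds change in concert is expressed by a synchronicity of 0.70 at the boat transition state.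

The chair is examined in the same way. Its geometry shows 2.31 Å for C9-C5 and 1.88 Å for O7-C2 at the chair transition state. In bond-order terms, on average the two forming and breaking bonds stand at 41% of their change in bond order. The corresponding index is a synchronicity of 0.81 at the chair transition state. On the place of the saddle points along the way from ether to ketone, the transition state is central in both paths.

Now the energies, for which a convention has to be fixed: barriers are counted from the reactant at its lowest located minimum; unless something else is named they are given in electronic energy, in the gas phase, at ωB97M-V/def2-TZVP//B3LYP-D3(BJ)/def2-SVP. Both paths begin at one minimum and end at one ketone, and the calculation finds that the reaction energy in electronic energy between the separate, relaxed molecules of the two sides at ωB97M-V/def2-TZVP//B3LYP-D3(BJ)/def2-SVP in the gas phase on the chair path, -20.4 kcal/mol, and that on the boat path, -20.4 kcal/mol, are about the same. What separates the paths is therefore sought at the saddle points. For the heights themselves, from the chair path to the boat path the barrier in electronic energy above the reactant at its lowest located minimum at ωB97M-V/def2-TZVP//B3LYP-D3(BJ)/def2-SVP in the gas phase goes up by 4.6 kcal/mol, from 29.0 kcal/mol to 33.6 kcal/mol. On these numbers the chair path is favoured over the boat path, of the paths computed. At the level of the geometries, the barrier in electronic energy above the reactant at its lowest located minimum at B3LYP-D3(BJ)/def2-SVP in the gas phase on the chair path, 23.9 kcal/mol, is lower than that on the boat path, 27.7 kcal/mol.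

What sets the two rings apart? For the forming bond, C9-C5 at the boat transition state, 2.39 Å, is longer than that bond at the chair transition state, 2.31 Å. For the breaking bond, O7-C2 at the boat transition state, 1.94 Å, is longer than that bond at the chair transition state, 1.88 Å. Measured by bond order, the mean share of their change in bond order that the two forming and breaking bonds have made at the chair transition state, 41%, and that at the boat transition state, 43%, are about the same. In the evenness of the six changes, the synchronicity at the chair transition state, 0.81, is larger than that at the boat transition state, 0.70. Does the O7-C2 distance at the transition state go along with the barrier in this pair? In this pair the lower barrier in electronic energy above the reactant at its lowest located minimum at ωB97M-V/def2-TZVP//B3LYP-D3(BJ)/def2-SVP in the gas phase goes with the shorter O7-C2 distance at the transition state.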